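The drawing first: `O=C1CC[N+:7](=[CH2:3])[N-:4]1.C/[CH:6]=[CH:2]/C=O>>C[C@H:6]1[N:4]2C(=O)CC[N:7]2[CH2:3][C@@H:2]1C=O`. In the first molecule, C3 is a methylene end on N7, N7 is a ring nitrogen with the plus charge, and N4 beside it carries the minus charge and is bonded to the ring carbonyl carbon. On the alkene, C2 bears the formyl group and C6 bears the methyl group. As drawn, from left to right, this step is a 1,3-dipolar cycloaddition of an azomethine imine to an alkene. C3-C2 forms and N4-C6 forms. C3-N7 drops to a single bond and C2-C6 drops to a single bond, so a new ring runs through C3, C2, C6, N4 and N7. The transition state in these notes is the exo one, with the formyl group s-trans to the C2-C6 double bond.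

What would one say from the structures alone? The forecaster reasoned that azomethine imines of this type were reactive dipoles. It expected the alkene in its s-trans shape to need little distortion. The methyl group on C6 should slow the addition a little. For the energy of the whole step, the forecaster reasoned that the dipole's delocalised system and a carbon-carbon double bond would give way to two new single bonds. It expected a strongly exothermic step. The loss of the dipole's charge separation should add to the driving force.

How high is the climb? Convention for these notes: energies are given in electronic energy at ωB97M-V/def2-TZVP//B3LYP-D3(BJ)/def2-SVP in the gas phase and a barrier is counted from the separated molecules, unless something else is named. The saddle point sits at a 7.9 kcal/mol barrier in electronic energy above the separated molecules at ωB97M-V/def2-TZVP//B3LYP-D3(BJ)/def2-SVP in the gas phase. The blind forecast of 14.0 kcal/mol for the barrier in electronic energy above the separated molecules at ωB97M-V/def2-TZVP//B3LYP-D3(BJ)/def2-SVP in the gas phase lies 6.1 kcal/mol over the calculated value.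

Next, the level of theory. On the geometries optimised at B3LYP-D3(BJ)/def2-SVP, the saddle point's and those of the minima on both sides, the barrier in electronic energy above the separated molecules in the gas phase comes to 3.4 kcal/mol at B3LYP-D3(BJ)/def2-SVP, 6.0 kcal/mol at M06-2X/6-311+G(d,p), 8.8 kcal/mol at M06-2X/def2-TZVP and 7.9 kcal/mol at ωB97M-V/def2-TZVP. Two shifts go in my notes beside that list. With B3LYP-D3(BJ)/def2-SVP as the reference, M06-2X/6-311+G(d,p)//B3LYP-D3(BJ)/def2-SVP gives a barrier, counted from the separated molecules, that is 2.6 kcal/mol higher, in electronic energy in the gas phase. Likewise, with B3LYP-D3(BJ)/def2-SVP as the reference, M06-2X/def2-TZVP//B3LYP-D3(BJ)/def2-SVP gives a barrier, counted from the separated molecules, that is 5.4 kcal/mol higher, in electronic energy in the gas phase.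

Where does the step lead? The path has a reaction energy that comes to -30.8 kcal/mol in electronic energy between the minima at the two ends of the path at ωB97M-V/def2-TZVP//B3LYP-D3(BJ)/def2-SVP in the gas phase. The calculation also gives a reaction energy that comes to -25.0 kcal/mol in electronic energy between the minima at the two ends of the path at B3LYP-D3(BJ)/def2-SVP in the gas phase. Last comes a reaction energy that comes to -40.9 kcal/mol in electronic energy between the separate, relaxed molecules of the two sides at ωB97M-V/def2-TZVP//B3LYP-D3(BJ)/def2-SVP in the gas phase. The blind forecast of -35.0 kcal/mol for the reaction energy in electronic energy between the separate, relaxed molecules of the two sides at ωB97M-V/def2-TZVP//B3LYP-D3(BJ)/def2-SVP in the gas phase lies 5.9 kcal/mol over the calculated value.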